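What does this one step cost?

`[C@@H:5]1(OC1)COc1ccc2c(oc(-c3ccccc3)cc2=O)c1.c1cccc2C(=O)[N:2]([O:4])C(=O)c21>>c1(cc(=O)c2ccc(OC[C:5]3CO3)cc2o1)-c1ccccc1.C1(=O)[N:2]([OH:4])C(c2c1cccc2)=O`

The drawing shows a hydrogen atom transfer to the phthalimide N-oxyl radical.

Reading the drawing, then. The substrate carries a three-membered ring with one oxygen in it. C5 is one of the two ring carbons, and it holds H5. Its other neighbours are the ring oxygen, the ring methylene and a side methylene. The oxygen on that side methylene joins the benzene ring of a fused ring system, which also bears a phenyl group. The phthalimide oxyl has a five-membered ring with two carbonyl carbons. N2 sits in that ring between them, and O4 hangs on N2.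

What has to change? C5-H5 breaks. H5-O4 forms. The drawn product keeps the three-membered ring, and the stereo mark at C5 is gone from the drawing. N2-O4 is drawn single on both sides, though it sits right next to the new bond.

So the open questions are these. How long are the two bonds to H5 at the saddle point? What does N2-O4 do between the pictures? What is the barrier, and where does the step finish?

Reference for the breaking bond: C5-H5 at 1.09 Å in the path's first minimum. The optimised transition state has H5-O4 measuring 1.16 Å and C5-H5 at 1.38 Å. Reference for the forming bond: H5-O4 at 0.98 Å at the product end.

Now the neighbour on O4. For this bond the calculation shows an N2-O4 distance of 1.25 Å at the path's start, N2-O4 at 1.33 Å at the saddle and N2-O4 at 1.37 Å in the path's last minimum.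

Energies next: values are gas-phase electronic energy, counted from the partners' complex. Both geometries and energies rest on a neural network potential named OrbMol v2. The potential approximates ωB97M-V with def2-TZVPD. Electronic energies were corrected by a small network taught on like steps at the potential's target DFT level.

How high is the climb, then? This step carries a 30.4 kcal/mol barrier. One arrangement and conformer of the partners was followed, and a lower one may exist.

And where does it finish? The answer is a 22.9 kcal/mol reaction energy between the minima at either end, with the products together as one complex. Zero-point energy is missing from the electronic energies, while a hydrogen moves in this step.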